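The bonds to watch in `CC(=O)OC[C:5]1=[CH:8][C:6](=O)[C:3]1(C)C>>CC(=O)OC[C:5]([CH:8]=[C:6]=O)=[C:3](C)C` are C6-C3, C6-C8, C5-C3 and C8-C5. C6-C3 breaks. C6-C8 rises to a double bond, C5-C3 rises to a double bond, and C8-C5 drops to a single bond. The four-membered ring of the reactant is gone on the right-hand side, and one molecule goes in and one comes out. C6 carries the carbonyl oxygen on both sides, C3 its two methyl groups, and C5 the side chain with the acetate ester. The step drawn here, read from left to right, is an electrocyclic ring opening of a cyclobutenone to a vinylketene.

A chemist planning this step wants one number for it, and several questions stand in the way. How high is the barrier? From which point on the energy profile is it counted? How far does the number move when the method changes on the same geometries? And how far does it move when a solvent model surrounds the molecule?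

Barriers are counted from the reactant at its lowest located minimum; unless something else is named they are given in electronic energy, in the gas phase, at ωB97M-V/def2-TZVP//B3LYP-D3(BJ)/def2-SVP. The calculation finds a 30.6 kcal/mol barrier in electronic energy above the reactant at its lowest located minimum at ωB97M-V/def2-TZVP//B3LYP-D3(BJ)/def2-SVP in the gas phase for this ring opening. The path also has a minimum at its reactant end, a starting point in its own right. Quoted that way, the step has a 30.6 kcal/mol barrier in electronic energy above the minimum at the reactant end of the path at ωB97M-V/def2-TZVP//B3LYP-D3(BJ)/def2-SVP in the gas phase.

Next comes the method. Keeping the structures of the saddle point and of the minima on both sides as B3LYP-D3(BJ)/def2-SVP gave them, the barrier in electronic energy above the reactant at its lowest located minimum in the gas phase is 27.5 kcal/mol at B3LYP-D3(BJ)/def2-SVP, 27.4 kcal/mol at B3LYP/6-31G(d), 28.4 kcal/mol at PBE0-D3(BJ)/def2-TZVP, 31.4 kcal/mol at ωB97X-D/def2-TZVP and 30.6 kcal/mol at ωB97M-V/def2-TZVP. Each of those methods can be set against the one that produced the geometries. Going from B3LYP-D3(BJ)/def2-SVP to B3LYP/6-31G(d)//B3LYP-D3(BJ)/def2-SVP, in electronic energy in the gas phase, moves the barrier, counted from the reactant at its lowest located minimum, by 0.1 kcal/mol, which counts as about the same. For the second comparison, going from B3LYP-D3(BJ)/def2-SVP to PBE0-D3(BJ)/def2-TZVP//B3LYP-D3(BJ)/def2-SVP, in electronic energy in the gas phase, moves the barrier, counted from the reactant at its lowest located minimum, by 0.9 kcal/mol, which counts as about the same. In the third, going from B3LYP-D3(BJ)/def2-SVP to ωB97X-D/def2-TZVP//B3LYP-D3(BJ)/def2-SVP, in electronic energy in the gas phase, raises the barrier, counted from the reactant at its lowest located minimum, by 3.9 kcal/mol.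

Last come the solvent models, two for each of two solvents. Going from the gas phase to a conductor-like polarizable continuum model of acetonitrile at B3LYP-D3(BJ)/def2-SVP, in electronic energy, raises the barrier, counted from the reactant at its lowest located minimum, by 1.3 kcal/mol. For the second model of that solvent, going from the gas phase to the SMD (solvation model based on density) continuum model of acetonitrile at B3LYP-D3(BJ)/def2-SVP, in electronic energy, raises the barrier, counted from the reactant at its lowest located minimum, by 1.5 kcal/mol. For the other solvent, going from the gas phase to a conductor-like polarizable continuum model of toluene at B3LYP-D3(BJ)/def2-SVP, in electronic energy, moves the barrier, counted from the reactant at its lowest located minimum, by 0.8 kcal/mol, which counts as about the same. And with its second model, going from the gas phase to the SMD (solvation model based on density) continuum model of toluene at B3LYP-D3(BJ)/def2-SVP, in electronic energy, moves the barrier, counted from the reactant at its lowest located minimum, by 1.0 kcal/mol, which counts as about the same.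

Where does the step lead? The vinylketene `CC(=O)OCC(C=C=O)=C(C)C` is the end point. The step has a reaction energy of -1.7 kcal/mol in electronic energy between the minima at the two ends of the path at B3LYP-D3(BJ)/def2-SVP in the gas phase. The same step has a reaction energy of 1.2 kcal/mol in electronic energy between the minima at the two ends of the path at ωB97M-V/def2-TZVP//B3LYP-D3(BJ)/def2-SVP in the gas phase.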